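`C[BH-:1](C)[N+:2](c1cccc(Cl)c1)=[CH2:7]>>C[B:1](C)[N:2](c1cccc(Cl)c1)[CH3:7]`

`COC[N+:2]([BH-:1](C)C)=[CH2:7]>>COC[N:2]([B:1](C)C)[CH3:7]`

The two reactions drawn here belong to one class: read from left to right, each is a hydride shift from boron to carbon in the Lewis adduct of a borane and an imine.

The single change between the two structures is the group on N2: the 3-chlorophenyl member carries a benzene ring joined to N2 through one ring carbon, with chlorine at the ring position meta to that carbon, and the methoxymethyl member carries a methylene carbon joined to N2 and to an ether oxygen, which bears a methyl group. Everything else is common to both reactants. B1 bears two methyl groups and H1, has a formal negative charge and is bonded to N2. N2 has a formal positive charge and is joined by a double bond to C7, a methylene carbon. In each reaction H1-C7 forms and B1-H1 breaks, and C7-N2 drops to a single bond. The varied group stands on N2, an atom in neither of these two bonds to hydrogen, and N2 is the direct neighbour of both B1 and C7, the atoms that lose and gain H1. Each product is neutral in formal charge: B1 has three bonds, to two methyl groups and N2, and C7 has become a methyl group on N2, which still carries the varied group.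

No lower barrier is named where the two lie within 1.0 kcal/mol; for either member a barrier is the height above the reactant at its lowest located minimum; the level and the medium stay the same throughout: B3LYP-D3(BJ)/def2-SVP, in the gas phase; one set of geometries, from B3LYP-D3(BJ)/def2-SVP, serves both kinds of energy, and the harmonic frequencies come from there too; a free energy here means 298.15 K and an ideal gas at 1 atm for every molecule. In electronic energy one finds a barrier of 24.6 kcal/mol for the 3-chlorophenyl member and of 28.7 kcal/mol for the methoxymethyl member, a gap of 4.1 kcal/mol with the 3-chlorophenyl member as the lower. The 3-chlorophenyl member's barrier stands at 22.5 kcal/mol and the methoxymethyl member's at 27.4 kcal/mol in free energy, a gap of 4.9 kcal/mol with the 3-chlorophenyl member as the lower. From electronic energy to free energy the 3-chlorophenyl member's barrier moves by -2.1 kcal/mol and the methoxymethyl member's by -1.3 kcal/mol: the gap (the methoxymethyl member's barrier less the 3-chlorophenyl member's) goes from +4.1 kcal/mol to +4.9 kcal/mol and so moves by 0.8 kcal/mol. For the 115 pairs counted in this class, which 80 reactions make up, 0.7 kcal/mol is the median size of a barrier's move and 0.6 kcal/mol that of a gap's; eight of ten gaps move by 1.3 kcal/mol or less; where the gap is called in electronic energy, in 75 pairs, the order holds in free energy in 66, turns in none and is too close to call in 9; this pair is one of those counted. As for a further pair of this class, the estimate of the gap in free energy is the gap in electronic energy, to within 1.3 kcal/mol in eight cases of ten; against a gap's 0.6 kcal/mol, a barrier's own median move is 0.7 kcal/mol: more, but not twice as much; none of these numbers says how accurate the harmonic treatment is. Worked on this pair: a move of 0.8 kcal/mol, within the allowance of 1.3 kcal/mol; the order of the two holds, with the 3-chlorophenyl member the lower in electronic energy as in free energy.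

How often such an estimate holds was counted on some computed cases of the class; for further cases it may hold less often.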